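What exactly does "the barrier" mean for this ring closure, and how high is it?

Let us begin with the drawing, `C/[CH:4]=[CH:1]/[CH:6]=[CH2:7].CCOC(=O)C[CH:8]=[O:5]>>CCOC(=O)C[C@@H:8]1[CH2:7][CH:6]=[CH:1][C@@H:4](C)[O:5]1`, and see what sits on the atoms that react. C4 carries a methyl group, while C7 is a bare methylene end. C8 is an aldehyde carbon holding O5, and its neighbour is a methylene bearing the ethyl ester group. The new bonds are C7-C8 and C4-O5. The product is a six-membered ring with O5 in it. C6-C1 rises to a double bond. C7-C6, C1-C4 and C8-O5 each drop to a single bond.

The step drawn here, read from left to right, is a hetero-Diels-Alder reaction of a diene with a heterodienophile.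

What would you expect from the structures alone? The forecaster reasoned that the ester group should make C8 a keener target than a plain aldehyde carbon. The forecaster judged that the methyl group on C4 should push electron density towards C7. It reasoned that the strong carbon-oxygen pi bond should raise the barrier above that of an all-carbon case. The forecaster argued that a poorer orbital match with the diene should add to that. One would expect the whole step to run clearly downhill, with two pi bonds becoming two sigma bonds. The forecaster thought the gain should be smaller than in an all-carbon case because the carbonyl pi bond given up would be strong.

Before any figure, remember that a barrier is a difference in energy, and it means something once you say which energy, counted from where, by which method and in which surroundings. The level is ωB97M-V/def2-TZVP//B3LYP-D3(BJ)/def2-SVP in the gas phase, the energies are given in electronic energy and a barrier is counted from the separated molecules, unless something else is named. The path computed for this step runs through the exo saddle point. In the calculation, the step has a barrier that comes to 23.0 kcal/mol above the separated molecules, in electronic energy at ωB97M-V/def2-TZVP//B3LYP-D3(BJ)/def2-SVP in the gas phase. The blind forecast of 24.0 kcal/mol for the barrier in electronic energy above the separated molecules at ωB97M-V/def2-TZVP//B3LYP-D3(BJ)/def2-SVP in the gas phase lies 1.0 kcal/mol over the calculated value and counts as a hit.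

That is one correct number for this saddle point, and there are others. Hold the structures fixed and change only the method of computing the energy. One set of structures, the saddle point and the minima on both sides as optimised at B3LYP-D3(BJ)/def2-SVP, gives a barrier in electronic energy above the separated molecules in the gas phase of 18.5 kcal/mol at B3LYP-D3(BJ)/def2-SVP, 24.8 kcal/mol at B3LYP/6-31G(d), 21.2 kcal/mol at B3LYP-D3(BJ)/def2-TZVP, 23.4 kcal/mol at M06-2X/def2-TZVP and 23.0 kcal/mol at ωB97M-V/def2-TZVP.

Three of these values can also be read as shifts. Take the one with the same functional: with B3LYP-D3(BJ)/def2-SVP as the reference, B3LYP-D3(BJ)/def2-TZVP//B3LYP-D3(BJ)/def2-SVP gives a barrier, counted from the separated molecules, that is 2.7 kcal/mol higher, in electronic energy in the gas phase. Next, with B3LYP-D3(BJ)/def2-SVP as the reference, M06-2X/def2-TZVP//B3LYP-D3(BJ)/def2-SVP gives a barrier, counted from the separated molecules, that is 4.9 kcal/mol higher, in electronic energy in the gas phase. Then, with B3LYP-D3(BJ)/def2-SVP as the reference, B3LYP/6-31G(d)//B3LYP-D3(BJ)/def2-SVP gives a barrier, counted from the separated molecules, that is 6.3 kcal/mol higher, in electronic energy in the gas phase.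

Last comes the medium, in four continuum models. Taking them one at a time, going from the gas phase to a conductor-like polarizable continuum model of acetonitrile at B3LYP-D3(BJ)/def2-SVP, in electronic energy, moves the barrier, counted from the separated molecules, by 0.9 kcal/mol: the two values count as about the same. Then, going from the gas phase to the SMD (solvation model based on density) continuum model of acetonitrile at B3LYP-D3(BJ)/def2-SVP, in electronic energy, raises the barrier, counted from the separated molecules, by 1.2 kcal/mol. Turning to the other solvent, going from the gas phase to a conductor-like polarizable continuum model of toluene at B3LYP-D3(BJ)/def2-SVP, in electronic energy, moves the barrier, counted from the separated molecules, by 0.5 kcal/mol: the two values count as about the same. Finally, going from the gas phase to the SMD (solvation model based on density) continuum model of toluene at B3LYP-D3(BJ)/def2-SVP, in electronic energy, moves the barrier, counted from the separated molecules, by 0.9 kcal/mol: the two values count as about the same.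

Where does the step lead? The path ends with a -22.9 kcal/mol reaction energy between the minima at the two ends of the path, in electronic energy at B3LYP-D3(BJ)/def2-SVP in the gas phase. The step has a -27.2 kcal/mol reaction energy between the minima at the two ends of the path, in electronic energy at ωB97M-V/def2-TZVP//B3LYP-D3(BJ)/def2-SVP in the gas phase. It also has a -30.0 kcal/mol reaction energy between the separate, relaxed molecules of the two sides, in electronic energy at ωB97M-V/def2-TZVP//B3LYP-D3(BJ)/def2-SVP in the gas phase. The blind forecast of -25.0 kcal/mol for the reaction energy in electronic energy between the separate, relaxed molecules of the two sides at ωB97M-V/def2-TZVP//B3LYP-D3(BJ)/def2-SVP in the gas phase lies 5.0 kcal/mol over the calculated value.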